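As drawn, `COC(=O)[C:5](=[CH2:3])[CH2:9][S@@:4](C)=[O:6]>>COC(=O)[C:5]([CH2:3][O:6][S:4]C)=[CH2:9]` places the ester group on C5, the central carbon of the allyl unit. C3 is a terminal methylene end joined to C5 by the double bond. C9 is a methylene that links C5 to S4, and S4 carries a methyl group and O6. In this step C3-O6 forms and C9-S4 breaks. C3-C5 drops to a single bond, C5-C9 rises to a double bond and S4-O6 drops to a single bond. The reacting atoms form a ring of five atoms at the transition state.

The step drawn here, read from left to right, is a [2,3]-sigmatropic rearrangement of an allylic sulfoxide or selenoxide (the Mislow-Evans type).

The forecaster reasoned that the electrons would move in a closed loop with no charge separation. It reasoned that the ester group on C5 should slightly stabilise the central carbon at the transition state. It expected a barrier a little below that of a plain allyl methyl sulfoxide. For the reaction energy, the forecaster reasoned that the ester would stay conjugated on both sides and have little influence. It judged that the strong sulfur-oxygen bond of the sulfoxide would give way to a weaker single bond. It concluded that the step should be moderately uphill.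

Throughout, unless something else is named, an energy here is an electronic energy at ωB97M-V/def2-TZVP on geometries from B3LYP-D3(BJ)/def2-SVP in the gas phase and a barrier is counted from the reactant at its lowest located minimum. The calculation finds a barrier that comes to 23.7 kcal/mol in electronic energy above the reactant at its lowest located minimum at ωB97M-V/def2-TZVP//B3LYP-D3(BJ)/def2-SVP in the gas phase. The blind forecast of 23.0 kcal/mol for the barrier in electronic energy above the reactant at its lowest located minimum at ωB97M-V/def2-TZVP//B3LYP-D3(BJ)/def2-SVP in the gas phase turned out 0.7 kcal/mol too low, which counts as a hit.

The first correction on the way to free energy is zero-point energy, which brings a barrier that comes to 23.0 kcal/mol in electronic energy with zero-point energy above the reactant at its lowest located minimum at ωB97M-V/def2-TZVP//B3LYP-D3(BJ)/def2-SVP in the gas phase. Enthalpy comes next, with a barrier that comes to 22.7 kcal/mol in enthalpy above the reactant at its lowest located minimum at ωB97M-V/def2-TZVP//B3LYP-D3(BJ)/def2-SVP in the gas phase. The harmonic treatment of free energy arrives at a barrier that comes to 23.6 kcal/mol in free energy (harmonic, 1 atm) above the reactant at its lowest located minimum at ωB97M-V/def2-TZVP//B3LYP-D3(BJ)/def2-SVP in the gas phase. Going from electronic energy to free energy (harmonic, 1 atm) at B3LYP-D3(BJ)/def2-SVP in the gas phase moves the barrier, counted from the reactant at its lowest located minimum, by 0.1 kcal/mol: the two values count as about the same.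

The treatment of low modes after Grimme gives each vibration an entropy between that of a harmonic oscillator and that of a free rotor, the softer the vibration the closer to the rotor, while zero-point energy and enthalpy stay harmonic. This treatment yields a barrier that comes to 23.3 kcal/mol in free energy (low modes after Grimme, 1 atm) above the reactant at its lowest located minimum at ωB97M-V/def2-TZVP//B3LYP-D3(BJ)/def2-SVP in the gas phase.

The standard state remains to be varied. For the harmonic treatment it gives a barrier that comes to 23.6 kcal/mol in free energy (harmonic, 1 M) above the reactant at its lowest located minimum at ωB97M-V/def2-TZVP//B3LYP-D3(BJ)/def2-SVP in the gas phase. With low modes after Grimme the computed value is a barrier that comes to 23.3 kcal/mol in free energy (low modes after Grimme, 1 M) above the reactant at its lowest located minimum at ωB97M-V/def2-TZVP//B3LYP-D3(BJ)/def2-SVP in the gas phase.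

The count also needs a starting point, and the minimum at the reactant end of the path is one of its own. From that zero comes a barrier that comes to 23.7 kcal/mol in electronic energy above the minimum at the reactant end of the path at ωB97M-V/def2-TZVP//B3LYP-D3(BJ)/def2-SVP in the gas phase.

What remains is where the step leads. The path shows a 3.3 kcal/mol reaction energy in electronic energy between the minima at the two ends of the path at ωB97M-V/def2-TZVP//B3LYP-D3(BJ)/def2-SVP in the gas phase. The same path shows a -6.7 kcal/mol reaction energy in electronic energy between the minima at the two ends of the path at B3LYP-D3(BJ)/def2-SVP in the gas phase. The separate minima show a 3.3 kcal/mol reaction energy in electronic energy between the reactant and the product, each at its lowest located minimum at ωB97M-V/def2-TZVP//B3LYP-D3(BJ)/def2-SVP in the gas phase. The blind forecast of 6.0 kcal/mol for the reaction energy in electronic energy between the reactant and the product, each at its lowest located minimum at ωB97M-V/def2-TZVP//B3LYP-D3(BJ)/def2-SVP in the gas phase turned out 2.7 kcal/mol too high.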